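Seeing the structures, one asks at once what reacts with what: `c1(Cl)ccc(C(=O)c2cn(C)c(/[CH:6]=[CH:2]/C(O)=O)c2)cc1.[CH:9]1[CH:1]=[CH:4]C[CH:3]=1.c1(Nc2ccccc2)c(Nc2ccccc2)c(=O)c1=O>>c1(ccc(cc1)Cl)C(c1cc([C@@H:6]2[C@@H:4]3C[C@H:3]([C@H:2]2C(=O)O)[CH:9]=[CH:1]3)n(c1)C)=O.c1(Nc2c(Nc3ccccc3)c(c2=O)=O)ccccc1`. The drawing shows a Diels-Alder reaction of an unsaturated carbonyl compound with a thiourea or squaramide beside it. The substrate carries a pyrrole ring on C6 and the carboxylic acid on C2, and the cyclopentadiene offers C4, C1, C9 and C3 as its four alkene carbons. Two bonds form, C6-C4 and C2-C3. As drawn, C6-C2, C4-C1 and C9-C3 each becomes a single bond, while C1-C9 becomes double. The diphenylsquaramide stands unchanged on both sides.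

The forecaster reasoned that both new bonds would form in a single step. The carboxylic acid was thought to be only a moderate activating group. The pyrrole on C6 was expected to push electron density into the double bond, and the loss of that conjugation at the transition state should add to the cost. The aroyl group on the ring should offset this donation only in part. The ring on C6 should also resist the approach of the diene. Against plain acrylic acid, the barrier was therefore expected to rise. The diphenylsquaramide should return some of that through a weak contact of a hydrogen on nitrogen with the acid. For the geometry, the forecaster reasoned that the acid would make C6 the electrophilic end, so C6-C4 should run ahead of C2-C3. The pyrrole and the ring's resistance to close approach should temper this. The forecaster judged the transition state to be only moderately asynchronous.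

Behind both energies and geometries stands a neural network potential named OrbMol v2. The potential was trained to match ωB97M-V/def2-TZVPD. A small network taught on like steps at the potential's target DFT level corrected both geometries and energies. The measure is gas-phase electronic energy, from the starting minimum; at the start of the path the molecules lie together as one complex. Overall the step carries a -14.7 kcal/mol reaction energy between the minima at either end, with the products together as one complex. For the saddle point the calculation yields a barrier of 23.1 kcal/mol, and the blind guess of 21.0 kcal/mol for the barrier was 2.1 kcal/mol too low. The start is one located arrangement of the partners, in one conformer, which need not be the lowest.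

Next comes the structure of the saddle point. GFN2-xTB provided the bond orders, of Wiberg's kind. The two new bonds show a C6-C4 bond order of 0.38 in the transition structure and a C2-C3 bond order of 0.24. The reacting alkene bond has a C6-C2 bond order of 1.37. Along the diene carbons the same structure has a C4-C1 bond order of 1.43, a C1-C9 bond order of 1.40 and a C9-C3 bond order of 1.49. In the product both new bonds appear with C6-C4 measuring 1.57 Å at the product end of the path and C2-C3 measuring 1.57 Å at the end of the path.

Turning to the distances in the optimised saddle point, the calculation returns C6-C4 measuring 2.09 Å at the saddle point, and the guess of 2.15 Å for C6-C4 lay 0.06 Å too long. For the other forming bond the same structure has C2-C3 measuring 2.32 Å in the transition state, and the forecast of 2.30 Å for C2-C3 came out 0.02 Å too short. A hydrogen bond that is not drawn joins a hydrogen on nitrogen of the diphenylsquaramide to a carbonyl oxygen at all three points. The carbonyl group on the alkene lies under the diene (endo), and the other approach is not told here.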